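I start with the drawing: `C[C:5]([C-:3](C#N)[N+:2](c1ccccc1)=[CH2:1])=[O:7]>>C[C:5]1=[C:3](C#N)[N:2](c2ccccc2)[CH2:1][O:7]1`. C1 is a methylene end, double-bonded to N2. N2 carries the phenyl ring and the formal plus charge. C3 sits next to N2, holds the formal minus charge and bears the cyano group. C3 also bears the acetyl group, so C5 is a carbonyl carbon with a methyl group, and O7 is its oxygen.

As drawn, from left to right, this step is a ring closure of an acyl azomethine ylide to a 4-oxazoline.

Now I trace the bonds. C1-O7 forms. Nothing breaks outright. In the same step, C3-C5 rises to a double bond, N2-C1 drops to a single bond and C5-O7 drops to a single bond. The product has a ring of five atoms.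

That leaves me with open questions. How long is the new bond at the saddle point? How far has it come? What do the bonds along the chain look like there? Which way does charge move between the two joining atoms? How high is the climb, and where does the step end?

I take the geometry now. The optimised structure has C1-O7 at 2.06 Å at the transition state, against C1-O7 at 1.44 Å at the product end of the path.

Next comes bond order, and I fix my terms: charges are IAO charges and bond orders are Wiberg bond orders in the IAO basis, at B3LYP-D3(BJ)/def2-SVP. C1-O7 stands at 31% of its change in bond order at the transition state, with a C1-O7 bond order of 0.36. This is an early transition state. The chain of atoms shows a C3-C5 bond order of 1.33 at the transition state, an N2-C1 bond order of 1.42 and a C5-O7 bond order of 1.47.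

On to the charges of the joining atoms. For the methylene carbon, the calculation has -0.19 e on C1 at the reactant end of the path and -0.03 e on C1 at the transition state. For the oxygen, I read -0.47 e on O7 at the reactant end of the path and -0.44 e on O7 at the transition state.

Now the energy. Energies are given in free energy (low modes after Grimme, 1 atm) at ωB97M-V/def2-TZVP//B3LYP-D3(BJ)/def2-SVP in the gas phase and a barrier is counted from the reactant at its lowest located minimum, unless something else is named. The climb comes to a 5.9 kcal/mol barrier at ωB97M-V/def2-TZVP//B3LYP-D3(BJ)/def2-SVP in the gas phase, in free energy (low modes after Grimme, 1 atm), above the reactant at its lowest located minimum. The step closes with a reaction energy of -10.6 kcal/mol at ωB97M-V/def2-TZVP//B3LYP-D3(BJ)/def2-SVP in the gas phase, in free energy (low modes after Grimme, 1 atm), between the reactant and the product, each at its lowest located minimum.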